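You begin with the groups on and next to the reacting atoms, in the reaction as drawn: `C1CCC(/[C:9]([CH3:8])=[CH:5]/[CH:6]=[O:4])C1>>C1CCC([C:9](=[CH2:8])/[CH:5]=[CH:6]\[OH:4])C1`. The step drawn here, read from left to right, is a [1,5] sigmatropic shift of hydrogen from a methyl group, cis to the carbonyl group, to the oxygen of an enone or enal, giving a dienol. What stands on the left? It is an enal, `[CH3:8]/[C:9](=[CH:5]\[CH:6]=[O:4])C1CCCC1`, and its aldehyde group is C6 with the oxygen O4. Where is its alkene? The carbon-carbon double bond is C9-C5, and C5 is the carbon next to the aldehyde group. Which carbon carries the methyl group? That is C9, and the methyl carbon is C8. H8 is one of the three hydrogens on C8. A cyclopentyl ring also sits on C9. What stands on the right? It is the dienol `[CH2:8]=[C:9](/[CH:5]=[CH:6]\[OH:4])C1CCCC1`. Now take the two sides bond by bond. Which bond is new on the product side? H8-O4 forms, and O4 becomes the oxygen of a hydroxyl group on C6. Which bond is gone? H8-C8 breaks, and C8 ends as a methylene group. What of the chain between C8 and O4? C8-C9 rises to a double bond and C9-C5 drops to a single bond. C5-C6 rises to a double bond and C6-O4 drops to a single bond. The class is one in which one molecule becomes another; the two reaction energies told here are taken between the reactant and the product, each at its lowest located minimum, as the product side's energy less the reactant side's; geometries, harmonic frequencies and energies are all computed at B3LYP-D3(BJ)/def2-SVP in the gas phase. A correction of +0.8 kcal/mol leads from this step's reaction energy of 10.8 kcal/mol in electronic energy to 11.6 kcal/mol with zero-point energy. With the count of molecules unchanged no vibration is won from free motion or lost to it; each vibration holds zero-point energy even at absolute zero, and the correction comes from how stiff the vibrations are on either side. Across all classes, over 14,077 computed steps in which one molecule becomes another (none larger than 26 non-hydrogen atoms), the corrections centre on a median of 0.0 kcal/mol, with four in five between -0.9 kcal/mol and +1.8 kcal/mol; where no class is known, nothing is added to the electronic reaction energy; keep a margin of 1.8 kcal/mol. In this one class 153 steps are counted: median correction +0.8 kcal/mol, four fifths of them between +0.5 kcal/mol and +1.0 kcal/mol; the step told here stands inside that range. With the class known, add 0.8 kcal/mol to a further step's electronic reaction energy to get the one with zero-point energy, with a margin of 0.3 kcal/mol, as far as that range reaches from the median; both margins are on the correction between the two kinds of energy, neither on the level's own error. This step by the coarser rule: 10.8 kcal/mol unchanged, against 11.6 kcal/mol from the calculation, a gap of 0.8 kcal/mol, inside that rule's margin of 1.8 kcal/mol. The class's rule on this step: 10.8 kcal/mol plus 0.8 kcal/mol gives 11.6 kcal/mol, which is the computed value to the tenth; of the two the class's rule lands nearer.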